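`C1CC1[N+:11]#[C-:10].C[c:7]1[n:9][n:3][c:5](C)[n:8][n:6]1`

I look at the ring. C5 and C7 each carry a methyl group. C5 sits between N3 and N8, and C7 sits between N6 and N9. The six ring atoms run C7, N9, N3, C5, N8, N6. C10 is the terminal carbon of the other partner and is joined only to N11. N11 carries the cyclopropyl group.

The reaction as drawn is `C1CC1[N+:11]#[C-:10].C[c:7]1[n:9][n:3][c:5](C)[n:8][n:6]1>>C[C@:7]12/[C:10](=[N:11]\C3CC3)[C@:5](C)([N:3]=[N:9]1)[N:8]=[N:6]2`.

I read the change off the two sides. Two bonds form, C10-C5 and C10-C7. C10 now bridges the two ring carbons. C10-N11 drops to a double bond. N3-N9 and N6-N8 each rise to a double bond. C7-N6, C7-N9, N8-C5 and C5-N3 each drop to a single bond.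

The step drawn here, read from left to right, is a [4+1] cycloaddition of an isocyanide to a 1,2,4,5-tetrazine.

From the structures one would expect C10 to add to C5 and C7 in one motion. The forecaster pictured C10 behaving like a carbene. It reasoned that the lone pair on C10 would push into the empty orbital of the ring. The forecaster expected the filled ring orbital to feed back into C10. The ring should need no heavy distortion. The main costs should lie in bending at C10 and pyramidalizing C5 and C7. The two methyl groups should add a little resistance. The forecaster judged the height of the barrier from these costs.

For the overall energy, the two new carbon-carbon bonds should pay strongly. The forecaster expected the bicyclic framework and its two crowded centers to take part of that back. It concluded that the step should still run downhill.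

I need a convention before any energy. Energies are given in electronic energy at ωB97M-V/def2-TZVP//B3LYP-D3(BJ)/def2-SVP in the gas phase, unless something else is named, and a barrier is counted from the separated molecules.

I start with the bare saddle point. The calculation gives a 17.3 kcal/mol barrier in electronic energy above the separated molecules at ωB97M-V/def2-TZVP//B3LYP-D3(BJ)/def2-SVP in the gas phase. The blind forecast of 24.0 kcal/mol for the barrier in electronic energy above the separated molecules at ωB97M-V/def2-TZVP//B3LYP-D3(BJ)/def2-SVP in the gas phase lies 6.7 kcal/mol over the calculated value.

Now I go through the kinds of energy, one at a time. Zero-point energy is the vibrational energy a molecule keeps even in its lowest state. With that term included, I get an 18.3 kcal/mol barrier in electronic energy with zero-point energy above the separated molecules at ωB97M-V/def2-TZVP//B3LYP-D3(BJ)/def2-SVP in the gas phase. Enthalpy is next, with a 17.8 kcal/mol barrier in enthalpy above the separated molecules at ωB97M-V/def2-TZVP//B3LYP-D3(BJ)/def2-SVP in the gas phase. Free energy comes after it, as a 30.3 kcal/mol barrier in free energy (harmonic, 1 atm) above the separated molecules at ωB97M-V/def2-TZVP//B3LYP-D3(BJ)/def2-SVP in the gas phase. I treat the low modes separately and arrive at a 31.2 kcal/mol barrier in free energy (low modes after Grimme, 1 atm) above the separated molecules at ωB97M-V/def2-TZVP//B3LYP-D3(BJ)/def2-SVP in the gas phase.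

The standard state is the remaining choice. The harmonic treatment now comes to a 28.4 kcal/mol barrier in free energy (harmonic, 1 M) above the separated molecules at ωB97M-V/def2-TZVP//B3LYP-D3(BJ)/def2-SVP in the gas phase. The Grimme treatment comes to a 29.3 kcal/mol barrier in free energy (low modes after Grimme, 1 M) above the separated molecules at ωB97M-V/def2-TZVP//B3LYP-D3(BJ)/def2-SVP in the gas phase.

Now I move the zero. The two partners can meet in a complex, and that minimum is a starting point of its own. From there I count a 22.9 kcal/mol barrier in electronic energy above the complex of the two partners at ωB97M-V/def2-TZVP//B3LYP-D3(BJ)/def2-SVP in the gas phase.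

Where does the step lead? I find a reaction energy of -9.5 kcal/mol in electronic energy between the separate, relaxed molecules of the two sides at ωB97M-V/def2-TZVP//B3LYP-D3(BJ)/def2-SVP in the gas phase. The blind forecast of -18.0 kcal/mol for the reaction energy in electronic energy between the separate, relaxed molecules of the two sides at ωB97M-V/def2-TZVP//B3LYP-D3(BJ)/def2-SVP in the gas phase lies 8.5 kcal/mol under the calculated value. The path holds a reaction energy of -3.9 kcal/mol in electronic energy between the minima at the two ends of the path at ωB97M-V/def2-TZVP//B3LYP-D3(BJ)/def2-SVP in the gas phase. It also carries a reaction energy of -0.6 kcal/mol in electronic energy between the minima at the two ends of the path at B3LYP-D3(BJ)/def2-SVP in the gas phase.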